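`CC(=O)O/[CH:2]=[CH:8]/[CH:6]=[CH2:9].C[C:7](C(=O)C(F)(F)F)=[CH2:5]`

An acetoxy group sits on C2, one end of the chain C2, C8, C6, C9, which carries double bonds at C8-C2 and C9-C6; C9, at the other end, is a bare methylene end. In the second molecule C7 carries a methyl group and a trifluoroacetyl group beside its double bond to C5, and C5 is a methylene end. The reaction as drawn is `CC(=O)O/[CH:2]=[CH:8]/[CH:6]=[CH2:9].C[C:7](C(=O)C(F)(F)F)=[CH2:5]>>CC(=O)O[C@@H:2]1[CH:8]=[CH:6][CH2:9][C@@:7](C)(C(=O)C(F)(F)F)[CH2:5]1`.

As drawn, from left to right, this step is a Diels-Alder reaction.

What changes between the two sides? C9-C7 forms and C2-C5 forms, and in the product these two new bonds close a six-membered ring of carbons. C6-C8 rises to a double bond, while C9-C6, C8-C2 and C7-C5 each drop to a single bond.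

Where do the structures of this step come from? The saddle point and the minima on both sides were optimised at B3LYP-D3(BJ)/def2-SVP in gas phase. At the saddle point the reacting atoms form a ring of six atoms, and the shape is exo, with the trifluoroacetyl carbonyl group s-cis to the C7-C5 double bond. Every other level here is a single point on those geometries.

How high is the barrier, and what does each level make of it? Unless something else is named, an energy here is an electronic energy at B3LYP-D3(BJ)/def2-SVP in the gas phase and a barrier is counted from the separated molecules. The step has to clear an 11.6 kcal/mol barrier at B3LYP-D3(BJ)/def2-SVP in the gas phase, in electronic energy, above the separated molecules. A different basis set on the same structures gives an 11.2 kcal/mol barrier at B3LYP-D3(BJ)/6-31G(d)//B3LYP-D3(BJ)/def2-SVP in the gas phase, in electronic energy, above the separated molecules. A second functional, with a basis set of its own, comes to a 16.1 kcal/mol barrier at M06-2X/6-311+G(d,p)//B3LYP-D3(BJ)/def2-SVP in the gas phase, in electronic energy, above the separated molecules. A third functional, again with its own basis set, gives a 14.4 kcal/mol barrier at PBE0-D3(BJ)/def2-TZVP//B3LYP-D3(BJ)/def2-SVP in the gas phase, in electronic energy, above the separated molecules.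

What about the two ends of the step, the product against the separate reactants? The step comes with a reaction energy of -41.2 kcal/mol at B3LYP-D3(BJ)/def2-SVP in the gas phase, in electronic energy, between the separate, relaxed molecules of the two sides. The different basis set gives a reaction energy of -41.3 kcal/mol at B3LYP-D3(BJ)/6-31G(d)//B3LYP-D3(BJ)/def2-SVP in the gas phase, in electronic energy, between the separate, relaxed molecules of the two sides. The second functional gives a reaction energy of -43.3 kcal/mol at M06-2X/6-311+G(d,p)//B3LYP-D3(BJ)/def2-SVP in the gas phase, in electronic energy, between the separate, relaxed molecules of the two sides. The third gives a reaction energy of -43.3 kcal/mol at PBE0-D3(BJ)/def2-TZVP//B3LYP-D3(BJ)/def2-SVP in the gas phase, in electronic energy, between the separate, relaxed molecules of the two sides.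

How far does each single point stand from the barrier at the level of the geometry? For the change of basis set, going from B3LYP-D3(BJ)/def2-SVP to B3LYP-D3(BJ)/6-31G(d)//B3LYP-D3(BJ)/def2-SVP, in electronic energy in the gas phase, moves the barrier, counted from the separated molecules, by 0.4 kcal/mol: the two values count as about the same. For the second functional, going from B3LYP-D3(BJ)/def2-SVP to M06-2X/6-311+G(d,p)//B3LYP-D3(BJ)/def2-SVP, in electronic energy in the gas phase, raises the barrier, counted from the separated molecules, by 4.5 kcal/mol. For the third, going from B3LYP-D3(BJ)/def2-SVP to PBE0-D3(BJ)/def2-TZVP//B3LYP-D3(BJ)/def2-SVP, in electronic energy in the gas phase, raises the barrier, counted from the separated molecules, by 2.8 kcal/mol.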